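Which bonds change in the step `CCCC1([S@H+:1][Si-:4](C)C)CC1>>CCCC1([S:1][SiH:4](C)C)CC1`, and what does its reaction energy come to?

Two methyl groups sit on Si4, and S1 sits on a ring carbon of a cyclopropane that also carries a propyl chain. The step drawn here, read from left to right, is a shift of a hydrogen from sulfur to silicon in the Lewis adduct of a silylene with a single thiol molecule, the second half of the insertion into the S-H bond, computed in the gas phase.

The molecule on the left is that adduct, drawn with two formal charges on directly bonded atoms: plus on S1 and minus on Si4. Its S1 has three bonds, one of them to H1, and its Si4 also has three bonds, none of them to a hydrogen. The drawing marks S1 as a stereocentre in this structure. The molecule on the right is a silyl sulfide with no formal charge on any atom, and its structure carries no stereo mark at S1. Its S1 has two bonds and bears no hydrogen, while its Si4 has four bonds, one of them to the former H1. The drawn change comes down to two bonds, both at the same hydrogen: Si4-H1 forms and S1-H1 breaks. H1 is the one atom that changes its partner. No carbon atom stands in either of these two bonds.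

Both reaction energies are taken between the reactant and the product, each at its lowest located minimum, the reactant side's energy being taken off the product side's; throughout this class one molecule becomes another; a single level serves throughout, B3LYP-D3(BJ)/def2-SVP in the gas phase, for geometries and harmonic frequencies too; each species counts as an ideal gas at 1 atm, 298.15 K; what is called the entropy term is minus the temperature times the change of entropy: plus where entropy is lost, minus where it is gained. This step's reaction energy: -53.0 kcal/mol in electronic energy, -51.6 kcal/mol in free energy; the correction is +1.4 kcal/mol. By itself the entropy term is +0.9 kcal/mol: no molecule is gained or lost, so almost none of the free motion becomes vibration, or vibration free motion; the remaining +0.5 kcal/mol of the correction comes from zero-point energy and thermal enthalpy. Leaving the class aside and counting all 17,607 computed steps in which one molecule becomes another, none larger than 26 non-hydrogen atoms, the middle one of the corrections is +0.1 kcal/mol; four in five stay between -1.6 kcal/mol and +3.1 kcal/mol; where no class is known, the rule by the count of molecules adds nothing to the electronic reaction energy; keep a margin of 3.0 kcal/mol. Within the class, over 141 counted steps, the correction has its median at +1.3 kcal/mol; +0.5 kcal/mol to +2.2 kcal/mol holds four of five; this step lies inside that range. To estimate the reaction energy in free energy of a further step of this class, add 1.3 kcal/mol to its electronic reaction energy and allow a margin of 0.9 kcal/mol, that range's farthest reach from its median, which covers at least four in five of the counted steps; such a margin covers the correction alone and says nothing of how accurate either reaction energy is; 0.9 kcal/mol on a median correction of 1.3 kcal/mol: more than half: what the class adds for a further step is the direction of the correction more than a number. This step by the count of molecules: -53.0 kcal/mol unchanged, against -51.6 kcal/mol from the calculation, a gap of 1.4 kcal/mol, inside the count's margin of 3.0 kcal/mol. Worked with the class's median, -53.0 kcal/mol plus 1.3 kcal/mol comes to -51.7 kcal/mol, which lies 0.1 kcal/mol from the computed -51.6 kcal/mol, inside the class's margin of 0.9 kcal/mol; on this step the class's rule is the closer of the two.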